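Study notes, structures first. `C[CH:3]=[N+:9]=[N-:7].C/[CH:4]=[CH:2]\C=O>>C[C@@H:3]1[N:9]=[N:7][C@H:4](C)[C@@H:2]1C=O` On the left partner, C3 carries a methyl group and one hydrogen and is double-bonded to N9, the central nitrogen, which bears the formal plus charge. N7, the terminal nitrogen, bears the formal minus charge. On the right partner, C2 and C4 share the carbon-carbon double bond, each with one hydrogen. C4 carries a methyl group, C2 carries a formyl group, and the two groups are drawn cis across that double bond.

As drawn, from left to right, this step is a 1,3-dipolar cycloaddition of a diazo compound to an alkene.

The drawn product is a neutral ring of five atoms, running C3, N9, N7, C4, C2 and back to C3. The methyl group stays on C3, the other methyl group stays on C4, and the formyl group stays on C2. Two bonds form: C3-C2 and N7-C4. In the product C3 is joined to the carbon with the formyl group, and N7 is joined to the carbon with the methyl group. C3-N9 drops to a single bond, and C2-C4 drops to a single bond. N9 and N7 appear with a double bond on both sides of the arrow. C3, C4 and C2 are stereocentres in the product as drawn.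

Now the numbers. Here the level is B3LYP-D3(BJ)/def2-SVP in the gas phase, energies are told in electronic energy and a barrier is measured from the complex of the two partners, save where something else is named. The bond orders are of Wiberg's kind, in the IAO basis.

Start with the two bonds that form, C3-C2 and N7-C4. In the calculation, 26% of the way along the stretch of the path in which the bonds change, the electronic energy at B3LYP-D3(BJ)/def2-SVP in the gas phase lies 11.1 kcal/mol above the complex of the two partners; C3-C2 measures 2.52 Å (bond order 0.13), N7-C4 measures 2.31 Å (0.19).

Where does the transition state lie? The transition state lies at 45% of the stretch of the path in which the bonds change.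

Is it early or late? Early or late is judged here by the bond orders: on average the two forming bonds have come 35% of their way at the transition state (early under 40%, late over 60%), which makes it early; the place on the way, in per cent of the stretch, is a second measure.

How high is the saddle point? The climb comes out as a barrier of 14.3 kcal/mol at B3LYP-D3(BJ)/def2-SVP in the gas phase, in electronic energy, above the complex of the two partners. Beside it stands a barrier of 15.8 kcal/mol at ωB97M-V/def2-TZVP//B3LYP-D3(BJ)/def2-SVP in the gas phase, in electronic energy, above the complex of the two partners.

The path has a single stage.

Now the same two bonds again, C3-C2 and N7-C4. 76% of the way along the stretch of the path in which the bonds change, the electronic energy at B3LYP-D3(BJ)/def2-SVP in the gas phase lies 0.6 kcal/mol above the complex of the two partners; C3-C2 measures 1.94 Å (bond order 0.71), N7-C4 measures 1.78 Å (0.76). At 76% of that stretch the path is not yet at its end: the energy there lies 24.4 kcal/mol above the minimum at the product end of the path. For the whole step the calculation finds a reaction energy of -23.8 kcal/mol at B3LYP-D3(BJ)/def2-SVP in the gas phase, in electronic energy, between the minima at the two ends of the path. With the geometries unchanged, a better level, ωB97M-V/def2-TZVP, gives this step a reaction energy of -32.8 kcal/mol.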